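How far does the barrier for this ring closure depend on the level of theory I pick?

Start with the bonds, reading them off the labelled reaction `O=[C:5]=[CH:4]Cl.N#Cc1cccc([CH:6]=[O:3])c1>>N#Cc1cccc([C@@H:6]2[C@H:4](Cl)[C:5](=O)[O:3]2)c1`. Two bonds have to be made. C4-C6 forms, joining the chlorine-bearing carbon of `O=[C:5]=[CH:4]Cl` to the carbonyl carbon of `N#Cc1cccc([CH:6]=[O:3])c1`. C5-O3 forms in the same step, joining the central carbon of the cumulated chain to the carbonyl oxygen of the aldehyde. Nothing has to be broken outright: C4-C5 drops to a single bond, and C6-O3 drops to a single bond. The product `N#Cc1cccc([C@H:6]2[O:3][C:5](=O)[C@H:4]2Cl)c1` carries a four-membered ring of C6, C4, C5 and O3, with chlorine on C4, a carbonyl oxygen on C5 and the cyano-substituted benzene ring on C6.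

The saddle point of this step and the minima on both sides were optimised at B3LYP-D3(BJ)/def2-SVP. Every other level here is a single point on those geometries. Two questions are open. Which way does each other level shift the barrier, and by how much? And what do the barrier and the reaction energy come to at each level?

One convention comes first: what follows is electronic energy at B3LYP-D3(BJ)/def2-SVP in the gas phase wherever nothing else is named, with each barrier counted from the separated molecules.

Start with the shifts, taking the pair of levels that share a name and differ in basis set. Going from B3LYP-D3(BJ)/def2-SVP to M06-2X/6-311+G(d,p)//B3LYP-D3(BJ)/def2-SVP, in electronic energy in the gas phase, raises the barrier, counted from the separated molecules, by 5.9 kcal/mol. For the other member of the pair, going from B3LYP-D3(BJ)/def2-SVP to M06-2X/6-31G(d)//B3LYP-D3(BJ)/def2-SVP, in electronic energy in the gas phase, raises the barrier, counted from the separated molecules, by 3.5 kcal/mol. Now come the two levels that keep the basis set of the geometry's own level. Here, going from B3LYP-D3(BJ)/def2-SVP to PBE0-D3(BJ)/def2-SVP//B3LYP-D3(BJ)/def2-SVP, in electronic energy in the gas phase, lowers the barrier, counted from the separated molecules, by 1.6 kcal/mol. And going from B3LYP-D3(BJ)/def2-SVP to ωB97X-D/def2-SVP//B3LYP-D3(BJ)/def2-SVP, in electronic energy in the gas phase, raises the barrier, counted from the separated molecules, by 5.4 kcal/mol.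

What, then, are the barriers themselves? In the calculation, the barrier in electronic energy above the separated molecules in the gas phase, always with the saddle point and the minima on both sides as optimised at B3LYP-D3(BJ)/def2-SVP, comes to 12.9 kcal/mol at B3LYP-D3(BJ)/def2-SVP, 18.7 kcal/mol at M06-2X/6-311+G(d,p), 16.3 kcal/mol at M06-2X/6-31G(d), 11.3 kcal/mol at PBE0-D3(BJ)/def2-SVP and 18.3 kcal/mol at ωB97X-D/def2-SVP.

The same five levels also assign an energy to the whole step, from the two separated molecules to the ring. The geometry's own level yields a reaction energy of -33.3 kcal/mol in electronic energy between the separate, relaxed molecules of the two sides at B3LYP-D3(BJ)/def2-SVP in the gas phase. For the pair with the shared name, the calculation has a reaction energy of -34.0 kcal/mol in electronic energy between the separate, relaxed molecules of the two sides at M06-2X/6-311+G(d,p)//B3LYP-D3(BJ)/def2-SVP in the gas phase and a reaction energy of -37.8 kcal/mol in electronic energy between the separate, relaxed molecules of the two sides at M06-2X/6-31G(d)//B3LYP-D3(BJ)/def2-SVP in the gas phase. The remaining two levels bring a reaction energy of -41.4 kcal/mol in electronic energy between the separate, relaxed molecules of the two sides at PBE0-D3(BJ)/def2-SVP//B3LYP-D3(BJ)/def2-SVP in the gas phase and a reaction energy of -38.2 kcal/mol in electronic energy between the separate, relaxed molecules of the two sides at ωB97X-D/def2-SVP//B3LYP-D3(BJ)/def2-SVP in the gas phase.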